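The reaction as drawn is `N#C[C:5]1=[CH:8][CH:1]=[CH:4]CC1.N#C[C:6]#[CH:2]>>N#C[C@:5]12CC[C@H:4]([CH:1]=[CH:8]1)[CH:2]=[C:6]2C#N`. A cyano group sits on C5 of the ring and another on C6 of the alkyne, while C4 and C2 each carry one hydrogen. A methylene group stands next to C5 and another next to C4, and these two methylene groups are bonded to each other.

Which bonds have to change? Two bonds form: C5-C6 joins the two carbons that bear cyano groups, and C4-C2 joins the two carbons that bear hydrogen. Within the ring, C8-C1 rises to a double bond, C5-C8 drops to a single bond and C1-C4 drops to a single bond. C6-C2 is drawn triple in the alkyne and double in the product. As drawn, from left to right, this step is a Diels-Alder reaction with an alkyne as the dienophile.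

Where do the structures come from? The saddle point and the minima on both sides were optimised at B3LYP-D3(BJ)/def2-SVP in the gas phase, and at the saddle point the reacting atoms form a ring of six atoms. Every other level here is a single point on those geometries.

How high is the barrier to that saddle point, level by level? Unless the sentence names something else, read every energy as electronic energy at B3LYP-D3(BJ)/def2-SVP in the gas phase and every barrier as measured from the separated molecules. The geometry's own level yields a barrier that comes to 15.5 kcal/mol in electronic energy above the separated molecules at B3LYP-D3(BJ)/def2-SVP in the gas phase. A single point on the same structures brings a barrier that comes to 14.0 kcal/mol in electronic energy above the separated molecules at PBE0-D3(BJ)/def2-SVP//B3LYP-D3(BJ)/def2-SVP in the gas phase. Another brings a barrier that comes to 21.1 kcal/mol in electronic energy above the separated molecules at M06-2X/6-311+G(d,p)//B3LYP-D3(BJ)/def2-SVP in the gas phase. The last in the series brings a barrier that comes to 23.2 kcal/mol in electronic energy above the separated molecules at ωB97M-V/def2-TZVP//B3LYP-D3(BJ)/def2-SVP in the gas phase.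

What happens to the energy of the whole step, from the two molecules to the bicyclic product? The geometry's own level yields a reaction energy of -45.7 kcal/mol in electronic energy between the separate, relaxed molecules of the two sides at B3LYP-D3(BJ)/def2-SVP in the gas phase. Next comes a reaction energy of -56.3 kcal/mol in electronic energy between the separate, relaxed molecules of the two sides at PBE0-D3(BJ)/def2-SVP//B3LYP-D3(BJ)/def2-SVP in the gas phase. The series continues with a reaction energy of -47.1 kcal/mol in electronic energy between the separate, relaxed molecules of the two sides at M06-2X/6-311+G(d,p)//B3LYP-D3(BJ)/def2-SVP in the gas phase. It closes with a reaction energy of -49.4 kcal/mol in electronic energy between the separate, relaxed molecules of the two sides at ωB97M-V/def2-TZVP//B3LYP-D3(BJ)/def2-SVP in the gas phase.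

How far does each single point stand from the barrier of the geometry's own level? Taking the levels in the same order, set against B3LYP-D3(BJ)/def2-SVP, PBE0-D3(BJ)/def2-SVP//B3LYP-D3(BJ)/def2-SVP lowers the barrier, counted from the separated molecules, by 1.5 kcal/mol; both barriers are in electronic energy in the gas phase. For the next one, set against B3LYP-D3(BJ)/def2-SVP, M06-2X/6-311+G(d,p)//B3LYP-D3(BJ)/def2-SVP raises the barrier, counted from the separated molecules, by 5.6 kcal/mol; both barriers are in electronic energy in the gas phase. For the last, set against B3LYP-D3(BJ)/def2-SVP, ωB97M-V/def2-TZVP//B3LYP-D3(BJ)/def2-SVP raises the barrier, counted from the separated molecules, by 7.7 kcal/mol; both barriers are in electronic energy in the gas phase.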